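Which bonds have to be made and broken is read from the reaction `CN[CH:2]([OH:8])[CH2:7][CH:4]=[O:3]>>[OH:3][CH:4]=[CH2:7].CN[CH:2]=[O:8]`. What changes in this step is this: a hydrogen-oxygen bond forms, a carbon-carbon bond breaks, a hydrogen-oxygen bond breaks, a carbon-carbon single bond becomes a double bond, a carbon-oxygen single bond becomes a double bond and a carbon-oxygen double bond becomes a single bond; the class of this step holds steps that start from one molecule, taken from two public data sets and computed anew, that share one pattern of such changes with it. In the steps of one class the same bonds change and the same ones share an atom; the members have at most 10 non-hydrogen atoms. O3-H8 has to be made, and O8-H8 and C7-C2 have to be broken. The reactant is one open-chain molecule, an aldehyde with a hydroxyl group and a methylamino group on the same carbon of its three-carbon chain. The aldehyde carbon C4 carries one hydrogen and the double bond to O3. The methylene carbon C7 stands in the middle of the chain, bonded to C4 and to C2. C2 carries one hydrogen, the nitrogen of the methylamino group, the hydroxyl oxygen O8 and C7. H8 is the hydrogen on O8, and O3 is its partner across the chain. At the saddle point the reacting atoms H8, O3, C4, C7, C2 and O8 form a ring of six atoms. C7-C2 breaks, which cuts the chain into two molecules. H8 leaves O8 and forms the new bond to O3. C2-O8 rises to a double bond, C4-C7 rises to a double bond, and C4-O3 drops to a single bond. The products are ethenol, with its new hydroxyl group O3-H8 on the new double bond C4-C7, and N-methylformamide, with its new carbonyl group C2-O8. In this class one molecule passes through the saddle point; level, geometries and harmonic frequencies: B3LYP-D3(BJ)/def2-SVP, gas phase; both barriers count from the minimum at the reactant end of the path. Vibrations keep half a quantum each even at absolute zero: the zero-point energy; its change on the way to the saddle point goes into the barrier. The electronic barrier of this step, 17.4 kcal/mol, becomes 14.3 kcal/mol with zero-point energy: the correction amounts to -3.1 kcal/mol. Four in five of 31 counted steps of the class show a correction from -4.4 kcal/mol to -2.2 kcal/mol, median -3.7 kcal/mol; this step's correction lies inside that range. An estimate for a further step of the class: its electronic barrier with 3.7 kcal/mol taken off, give or take 1.5 kcal/mol; at least four counted steps in five bear that out. Here: 17.4 kcal/mol less 3.7 kcal/mol leaves 13.7 kcal/mol, against 14.3 kcal/mol computed: 0.6 kcal/mol apart, inside the margin.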